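`O(C[CH:9]=[CH2:3])c1[c:1]c(c(cc1C(O)=O)F)N(C([C@@H]1N(S(=O)(c2c(c(c(F)c(F)c2F)F)F)=O)CC1)=O)Cc1ccc(cc1)C(C)C`

How much does it cost the aryl radical centre C1 to bond to C3, the terminal carbon of its own allyl group?

The step as drawn is `O(C[CH:9]=[CH2:3])c1[c:1]c(c(cc1C(O)=O)F)N(C([C@@H]1N(S(=O)(c2c(c(c(F)c(F)c2F)F)F)=O)CC1)=O)Cc1ccc(cc1)C(C)C>>c1(CN(c2c(cc(c3OC[CH:9][CH2:3][c:1]32)C(O)=O)F)C([C@@H]2N(S(c3c(F)c(c(c(c3F)F)F)F)(=O)=O)CC2)=O)ccc(cc1)C(C)C`.

Read left to right, the step is a six-membered ring closure by an aryl radical onto an allyl group.

Which bonds change? C3-C1 forms, and it is the one new bond in the drawing. C3-C9, the double bond of the allyl group, becomes single. Nothing breaks. In the drawn product, the unpaired electron stands on C9, which belongs to the new ring.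

What sits around the reacting atoms? On the benzene ring, C1 has two neighbours: the carbon bearing the amide nitrogen and the carbon bearing the oxygen of the allyl group. That oxygen is joined through a methylene group to C9, and C9 carries C3. The fluorine and the carboxylic acid group stand on the ring carbons next to those two neighbours.

How close are C3 and C1 in the transition state, and how much has the double bond C3-C9 stretched there? The computation gives C3-C1 of length 2.32 Å at the saddle, alongside a C3-C9 distance of 1.35 Å at the saddle point. For comparison, the optimised structures on either side hold a C3-C9 distance of 1.33 Å at the path's start, a C3-C9 distance of 1.48 Å in the path's last minimum and a C3-C1 distance of 1.51 Å at the product end.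

What does reaching that geometry cost? Energies come in here: the scale is gas-phase free energy (1 atm, 298 K, Grimme's treatment of low modes), from the minimum at the start of the path.

The neural network potential OrbMol v2 yielded both energies and geometries.

How high is the step? The aryl radical meets a 6.2 kcal/mol barrier. The path started from one initial conformer.

And where does the step end? The ring closure carries a reaction energy of -33.9 kcal/mol between the path's two minima. The potential approximates ωB97M-V in def2-TZVPD.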